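The bonds to be made and broken are read from the two sides of `C[C:7](C)([S@@+:6](c1ccccc1F)[CH2-:8])[CH3:3]>>Fc1ccccc1[S:6][CH3:8].C[C:7](C)=[CH2:3]`: H3-C8 forms, while H3-C3 and C7-S6 break. As drawn, from left to right, this step is an alpha',beta elimination of a free sulfonium ylide over five centres, the ylide carbon taking the beta hydrogen, giving an alkene and a sulfide. The reactant, `[CH2-:8][S@+:6](c1ccccc1F)[C:7](C)(C)[CH3:3]`, is neutral as a whole, with a formal positive charge on S6 and a formal negative charge on C8. S6 holds three different carbon partners: C8, which carries two hydrogens; C7; and a benzene ring bearing fluorine on the carbon next to the one bonded to S6. The drawing marks S6 as a stereocentre. C7 carries two methyl groups and a third methyl carbon, C3, which holds H3 among its three hydrogens. The product side consists of two neutral molecules. In the sulfide `[CH3:8][S:6]c1ccccc1F`, S6 is bonded to the aryl ring and to C8, has two carbon partners, and bears no stereo mark. H3 passes from C3 to C8, and C8 is now a methyl carbon with the former H3 as its third hydrogen. The alkene `[CH2:3]=[C:7](C)C` contains C7, its two methyl groups and C3, which is now a methylene end. C3-C7 rises to a double bond. Both levels are run on one set of geometries, from B3LYP-D3(BJ)/def2-SVP; by reaction energy is meant the difference between the separate, relaxed molecules of the two sides; the energies are electronic, in the gas phase. For this step the calculation gives a reaction energy of -31.9 kcal/mol at B3LYP-D3(BJ)/def2-SVP and of -31.2 kcal/mol at B3LYP-D3(BJ)/def2-TZVP; that is a shift of +0.7 kcal/mol. In this class, with 62 steps counted, the shift has a median of +1.6 kcal/mol, eight of ten from +0.6 kcal/mol to +2.6 kcal/mol; this step is among those counted and lies inside that span. With a further step of this class in hand, add 1.6 kcal/mol to its reaction energy at B3LYP-D3(BJ)/def2-SVP to estimate the one at B3LYP-D3(BJ)/def2-TZVP, give or take 1.0 kcal/mol, as far as that span reaches from the median; that margin is on the change of level alone; a margin of more than half the median (1.0 kcal/mol on 1.6 kcal/mol) leaves the sign of the shift settled in eight cases of ten and its size open between +0.6 kcal/mol and +2.6 kcal/mol: what carries over is which way, not how far. On this step: -31.9 kcal/mol plus 1.6 kcal/mol gives -30.3 kcal/mol, against -31.2 kcal/mol at B3LYP-D3(BJ)/def2-TZVP, 0.9 kcal/mol away, inside the margin; if the 1.6 kcal/mol is left out, the gap comes to 0.7 kcal/mol, which is less: this step fares better without the rule.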